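What happens to this allyl ether when it rearranges, and how do its boat and chair paths compare?

Let us take it slowly, from the drawing. Here is the molecule with its atoms labelled: `O=[N+]([O-])c1ccc([C:4]([O:3][CH2:7][CH:9]=[CH2:2])=[CH2:8])cc1`. Begin at C4, which carries a benzene ring, and the nitro group stands on that ring opposite C4. C4 also holds a double bond to the methylene end C8 and a single bond to O3. From O3 the chain runs to the methylene group C7, then to C9, and C9 holds a double bond to the methylene end C2. C7, C9, C2 and C8 carry hydrogens and no other group, so the nitrophenyl group on C4 is the one substituent on the reacting chain.

Now read the change as drawn: `O=[N+]([O-])c1ccc([C:4]([O:3][CH2:7][CH:9]=[CH2:2])=[CH2:8])cc1>>O=[N+]([O-])c1ccc([C:4](=[O:3])[CH2:8][CH2:2][CH:9]=[CH2:7])cc1`. The two ends of the chain, C8 and C2, meet, so C8-C2 forms, and O3-C7 breaks. The bonds between them shift as well: in the drawing C4-O3 rises to a double bond, C7-C9 rises to a double bond, C8-C4 drops to a single bond and C9-C2 drops to a single bond. What comes out is the ketone `[CH2:7]=[CH:9][CH2:2][CH2:8][C:4](=[O:3])c1ccc([N+](=O)[O-])cc1`, with the nitrophenyl group still on C4.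

So where is the fork? Both paths make and break exactly these bonds, and both lead to that ketone. They go by different names. At the saddle point the reacting atoms form a ring of six atoms: O3, C4, C8, C2, C9 and C7. On the boat path these six lie roughly as in the boat form of cyclohexane, and on the chair path roughly as in its chair form.

Here it helps to hear a blind forecast, made from the structures with no calculation in hand. The forecaster reasoned that the boat would bring the two ends of the ring face to face in an eclipsed arrangement. The forecaster thought that the chair would be free of that eclipsing. The forecaster argued that the nitrophenyl group on C4 should lower both barriers alike and favour neither fold. The forecaster reasoned that an allyl part without substituents could do nothing to rescue the boat. The forecaster expected that the chair path would have the lower barrier, and it guessed a size for the gap as well.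

For the energies, the setting, unless another is named: electronic energy, ωB97M-V/def2-TZVP//B3LYP-D3(BJ)/def2-SVP, the gas phase, with a barrier measured from the reactant at its lowest located minimum. The order of the two barriers: the blind forecast that the chair path would have the lower barrier holds: the barrier in electronic energy above the reactant at its lowest located minimum at ωB97M-V/def2-TZVP//B3LYP-D3(BJ)/def2-SVP in the gas phase on the chair path, 29.4 kcal/mol, is lower than that on the boat path, 33.9 kcal/mol. The blind forecast of 4.0 kcal/mol for the gap by which the chair path would lie below the other, both barriers taken in electronic energy above the reactant at its lowest located minimum at ωB97M-V/def2-TZVP//B3LYP-D3(BJ)/def2-SVP in the gas phase, came out 0.5 kcal/mol too small, which counts as a hit.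

The chair path is favoured over the boat path, of the paths computed, and the barrier in electronic energy above the reactant at its lowest located minimum at ωB97M-V/def2-TZVP//B3LYP-D3(BJ)/def2-SVP in the gas phase of the chair path lies 4.5 kcal/mol below that of the boat path. The paths also have a second pair of barriers: the barrier in electronic energy above the reactant at its lowest located minimum at B3LYP-D3(BJ)/def2-SVP in the gas phase on the chair path, 24.2 kcal/mol, is lower than that on the boat path, 27.9 kcal/mol. The two paths start and end at the same structures. The reaction energy in electronic energy between the reactant and the product, each at its lowest located minimum at ωB97M-V/def2-TZVP//B3LYP-D3(BJ)/def2-SVP in the gas phase on the boat path, -19.7 kcal/mol, and that on the chair path, -19.7 kcal/mol, are about the same.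

Now walk to each transition state, the boat path to begin with. Its saddle point has 2.39 Å for C8-C2 and 1.94 Å for O3-C7 at the boat transition state. How far has each bond come? Here bond orders are Wiberg bond orders in the IAO basis, at B3LYP-D3(BJ)/def2-SVP. C8-C2 has made 30% of its change in bond order at the boat transition state, and O3-C7 has made 56% of its change in bond order. At the boat transition state, O3-C7 is further along than C8-C2.

Turn to the chair path, whose saddle point shows 2.30 Å for C8-C2 and 1.88 Å for O3-C7 at the chair transition state. C8-C2 has made 33% of its change in bond order, and O3-C7 has made 48% of its change in bond order. Where do these saddle points stand on their paths? The transition state is central in both paths.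

Hold the two shapes side by side, one bond at a time. For the bond being made, the share of its change in bond order that C8-C2 has made at the boat transition state, 30%, and that at the chair transition state, 33%, are about the same. As for the carbon-oxygen bond, the share of its change in bond order that O3-C7 has made at the chair transition state, 48%, is smaller than that at the boat transition state, 56%. The distance of the new bond comes next: C8-C2 at the chair transition state, 2.30 Å, is shorter than that bond at the boat transition state, 2.39 Å.

And the O3-C7 distance at the transition state: does it go along with the barrier?

In this pair the lower barrier in electronic energy above the reactant at its lowest located minimum at ωB97M-V/def2-TZVP//B3LYP-D3(BJ)/def2-SVP in the gas phase goes with the shorter O3-C7 distance at the transition state.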